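`C/[CH:7]=[CH:3]/[N-:9][N+:6]#[C:1]c1ccccc1F`

A methyl group on C7 and an ortho-fluorophenyl group on C1 mark the two ends of the reacting chain in `C/[CH:7]=[CH:3]/[N-:9][N+:6]#[C:1]c1ccccc1F>>C[C@H:7]1[CH:3]=[N:9][N:6]=[C:1]1c1ccccc1F`. C3, next to C7, carries a hydrogen and is bonded to N9, the atom drawn with the negative charge. N6 carries the positive charge and is triply bonded to C1. Read along the chain, the atoms run C7, C3, N9, N6, C1. The right-hand side shows these atoms in a five-membered ring with no formal charges, with the methyl group and a hydrogen on C7 and the fluorophenyl group on C1. C1-C7 forms. C3-C7 drops to a single bond, and N9-C3 rises to a double bond. C1-N6 is drawn triple on the left and double on the right.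

As drawn, from left to right, this step is a 1,5-electrocyclisation of an N-vinyl nitrile imine.

Three questions stand open. How high is the barrier of this step? What is its reaction energy? And how far do those numbers differ from one level of theory to another, for this one saddle point?

The saddle point and the minima on both sides were optimised at B3LYP-D3(BJ)/def2-SVP, and every other level named here is a single point on those structures. The level is B3LYP-D3(BJ)/def2-SVP in the gas phase, the energies are given in electronic energy and a barrier is counted from the reactant at its lowest located minimum, unless something else is named. The calculation finds a barrier that comes to 17.9 kcal/mol above the reactant at its lowest located minimum, in electronic energy at B3LYP-D3(BJ)/def2-SVP in the gas phase. For the step from end to end, it arrives at a reaction energy of -37.0 kcal/mol between the reactant and the product, each at its lowest located minimum, in electronic energy at B3LYP-D3(BJ)/def2-SVP in the gas phase. These two values are the reference for each shift named below.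

For the climb to the saddle point, the next single point yields a barrier that comes to 17.1 kcal/mol above the reactant at its lowest located minimum, in electronic energy at B3LYP/6-31G(d)//B3LYP-D3(BJ)/def2-SVP in the gas phase. Between the two ends of the step, the same single point yields a reaction energy of -38.7 kcal/mol between the reactant and the product, each at its lowest located minimum, in electronic energy at B3LYP/6-31G(d)//B3LYP-D3(BJ)/def2-SVP in the gas phase. In electronic energy in the gas phase, the change from B3LYP-D3(BJ)/def2-SVP to B3LYP/6-31G(d)//B3LYP-D3(BJ)/def2-SVP moves the barrier, counted from the reactant at its lowest located minimum, by 0.8 kcal/mol: the two values count as about the same.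

A single point with another density functional, on the basis set of the geometry's own level, returns a barrier that comes to 17.4 kcal/mol above the reactant at its lowest located minimum, in electronic energy at ωB97X-D/def2-SVP//B3LYP-D3(BJ)/def2-SVP in the gas phase. For the step from end to end, there stands a reaction energy of -45.2 kcal/mol between the reactant and the product, each at its lowest located minimum, in electronic energy at ωB97X-D/def2-SVP//B3LYP-D3(BJ)/def2-SVP in the gas phase. In electronic energy in the gas phase, the change from B3LYP-D3(BJ)/def2-SVP to ωB97X-D/def2-SVP//B3LYP-D3(BJ)/def2-SVP moves the barrier, counted from the reactant at its lowest located minimum, by 0.5 kcal/mol: the two values count as about the same.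

That density functional with another basis set returns a barrier that comes to 16.4 kcal/mol above the reactant at its lowest located minimum, in electronic energy at ωB97X-D/def2-TZVP//B3LYP-D3(BJ)/def2-SVP in the gas phase. The two ends of the step are separated by a reaction energy of -45.5 kcal/mol between the reactant and the product, each at its lowest located minimum, in electronic energy at ωB97X-D/def2-TZVP//B3LYP-D3(BJ)/def2-SVP in the gas phase. In electronic energy in the gas phase, the change from B3LYP-D3(BJ)/def2-SVP to ωB97X-D/def2-TZVP//B3LYP-D3(BJ)/def2-SVP lowers the barrier, counted from the reactant at its lowest located minimum, by 1.5 kcal/mol.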